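`C[C:8]#[CH:5].c1coc([S:6][OH:1])c1`

Consider first the groups on the reacting atoms. In the alkyne, C8 bears a methyl group, and C5, at the other end of the triple bond, bears its hydrogen. In the partner, S6 bears a furan ring and O1, and O1 bears H1. The reaction as drawn is `C[C:8]#[CH:5].c1coc([S:6][OH:1])c1>>C[C:8](=[CH2:5])[S@:6](c1ccco1)=[O:1]`. The step drawn here, read from left to right, is a syn addition of a sulfenic acid to an alkyne over five centres, giving the vinyl sulfoxide.

Reading the two sides against each other, C5-H1 forms, C8-S6 forms and O1-H1 breaks, all in the same step. S6-O1 rises to a double bond. The sulfur ends up on the carbon that holds the methyl group, and the other carbon of the former triple bond becomes a methylene end.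

The saddle point between these two sides was optimised at B3LYP-D3(BJ)/def2-SVP, as were the minima on both sides, and every other level here is a single point on those geometries. How high is the barrier at the level of the geometry? What does each of the other levels give for this same saddle point, and how far does each value lie from the first? Unless something else is named, an energy here is an electronic energy at B3LYP-D3(BJ)/def2-SVP in the gas phase and a barrier is counted from the separated molecules.

For this step the calculation gives a barrier of 10.8 kcal/mol in electronic energy above the separated molecules at B3LYP-D3(BJ)/def2-SVP in the gas phase. The first single point on those geometries changes the basis set alone and returns a barrier of 13.4 kcal/mol in electronic energy above the separated molecules at B3LYP-D3(BJ)/def2-TZVP//B3LYP-D3(BJ)/def2-SVP in the gas phase. Two further single points keep that basis set under other functionals. One of them returns a barrier of 18.2 kcal/mol in electronic energy above the separated molecules at M06-2X/def2-TZVP//B3LYP-D3(BJ)/def2-SVP in the gas phase. The other returns a barrier of 10.5 kcal/mol in electronic energy above the separated molecules at PBE0-D3(BJ)/def2-TZVP//B3LYP-D3(BJ)/def2-SVP in the gas phase. The remaining single point goes back to the basis set of the geometry and returns a barrier of 16.1 kcal/mol in electronic energy above the separated molecules at ωB97X-D/def2-SVP//B3LYP-D3(BJ)/def2-SVP in the gas phase.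

Now the reaction energies, taken in the same order of levels. The level of the geometry gives a reaction energy that comes to -20.1 kcal/mol in electronic energy between the separate, relaxed molecules of the two sides at B3LYP-D3(BJ)/def2-SVP in the gas phase. The single point that changes the basis set alone gives a reaction energy that comes to -25.0 kcal/mol in electronic energy between the separate, relaxed molecules of the two sides at B3LYP-D3(BJ)/def2-TZVP//B3LYP-D3(BJ)/def2-SVP in the gas phase. The next two single points give a reaction energy that comes to -21.2 kcal/mol in electronic energy between the separate, relaxed molecules of the two sides at M06-2X/def2-TZVP//B3LYP-D3(BJ)/def2-SVP in the gas phase and a reaction energy that comes to -29.7 kcal/mol in electronic energy between the separate, relaxed molecules of the two sides at PBE0-D3(BJ)/def2-TZVP//B3LYP-D3(BJ)/def2-SVP in the gas phase. The remaining one gives a reaction energy that comes to -19.1 kcal/mol in electronic energy between the separate, relaxed molecules of the two sides at ωB97X-D/def2-SVP//B3LYP-D3(BJ)/def2-SVP in the gas phase.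

That leaves the barrier at each level set against the barrier at the level of the geometry, in the same order once more. Going from B3LYP-D3(BJ)/def2-SVP to B3LYP-D3(BJ)/def2-TZVP//B3LYP-D3(BJ)/def2-SVP, in electronic energy in the gas phase, raises the barrier, counted from the separated molecules, by 2.6 kcal/mol. For the next single point, going from B3LYP-D3(BJ)/def2-SVP to M06-2X/def2-TZVP//B3LYP-D3(BJ)/def2-SVP, in electronic energy in the gas phase, raises the barrier, counted from the separated molecules, by 7.4 kcal/mol. Then, going from B3LYP-D3(BJ)/def2-SVP to PBE0-D3(BJ)/def2-TZVP//B3LYP-D3(BJ)/def2-SVP, in electronic energy in the gas phase, moves the barrier, counted from the separated molecules, by 0.3 kcal/mol: the two values count as about the same. Finally, going from B3LYP-D3(BJ)/def2-SVP to ωB97X-D/def2-SVP//B3LYP-D3(BJ)/def2-SVP, in electronic energy in the gas phase, raises the barrier, counted from the separated molecules, by 5.3 kcal/mol.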